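`C[n:6]1[n:5][c:3](-c2ccc(C#N)cc2)[o:1][c:2]1=O`

Notes for later, one step, one ring.

Start with what sits where. The ring of the reactant has five atoms. Going round it: O1, C2, N6, N5, C3, and back to O1. C2 carries the exocyclic carbonyl oxygen, N6 carries the methyl group, and C3 carries the benzene ring with the cyano group in the para position. O1 and N5 carry no substituent. C2 and O1 are neighbours in the ring, and so are N6 and N5.

The reaction as drawn is `C[n:6]1[n:5][c:3](-c2ccc(C#N)cc2)[o:1][c:2]1=O>>C[N-:6][N+:5]#[C:3]c1ccc(C#N)cc1.O=[C:2]=[O:1]`.

As drawn, from left to right, this step is a loss of carbon dioxide from a 1,3,4-oxadiazol-2(3H)-one to a nitrile imine.

Reading the two sides against each other, two bonds break: C3-O1 and N6-C2. The ring comes apart into two molecules. C2 leaves with O1 and its carbonyl oxygen as carbon dioxide, and C2-O1 rises to a double bond. The methyl group stays on N6, which is drawn with a formal negative charge. N5 is drawn with a formal positive charge, and C3-N5 is drawn as a triple bond. C3 keeps the benzene ring.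

Three things stay open from the drawing: how the two breaks are ordered, how high the path climbs, and where on it the transition state lies.

The level is B3LYP-D3(BJ)/def2-SVP in the gas phase and the energies are given in electronic energy, unless something else is named; a barrier is counted from the minimum at the reactant end of the path. By bond order is meant the Wiberg bond order in the IAO basis.

The bonds to watch along the path are C3-O1 and N6-C2. At 1% of the stretch of the path in which the bonds change the electronic energy at B3LYP-D3(BJ)/def2-SVP in the gas phase is 13.6 kcal/mol above the minimum at the reactant end of the path, with C3-O1 at 1.50 Å (bond order 0.96), N6-C2 at 1.38 Å (1.10).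

Do these two bonds break at the same time, or one after the other? Along the path C3-O1 changes before N6-C2. Each bond on its own: C3-O1 reaches half of its change at 29% of the stretch of the path in which the bonds change, and N6-C2 reaches half of its change at 56% of that stretch.

Now C3-O1 again, with N6-C2 beside it. At 50% of the stretch of the path in which the bonds change the electronic energy at B3LYP-D3(BJ)/def2-SVP in the gas phase is 55.4 kcal/mol above the minimum at the reactant end of the path, with C3-O1 at 2.37 Å (bond order 0.18), N6-C2 at 1.63 Å (0.66).

The point at 50% of that stretch is not the path's end: its energy stands 12.8 kcal/mol above the minimum at the product end of the path. The calculation finds a 42.6 kcal/mol reaction energy in electronic energy between the minima at the two ends of the path at B3LYP-D3(BJ)/def2-SVP in the gas phase.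

How high is the top of the path? The computed profile has a barrier of 55.7 kcal/mol in electronic energy above the minimum at the reactant end of the path at B3LYP-D3(BJ)/def2-SVP in the gas phase. Next to it stands a barrier of 62.5 kcal/mol in electronic energy above the minimum at the reactant end of the path at ωB97M-V/def2-TZVP//B3LYP-D3(BJ)/def2-SVP in the gas phase.

Where does the transition state lie? The transition state lies at 55% of the stretch of the path in which the bonds change.

How far have the bond changes come there? Judged by how far the bond changes have come at the transition state, 69% on average (under 40% early, over 60% late), the transition state is late; the per cent of the stretch says where it lies on the way, which is another measure.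

Which of the two breaking bonds has moved on the furthest at that point? At the transition state, C3-O1 is further along than N6-C2.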